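`CCC(=O)[C:7]1=[C:1](Cl)[CH2:3][N:6]=[N:4][CH2:5]1`

Student: The calculation offers several numbers for one saddle point, so which one is the barrier?

Tutor: Start with the groups on the reacting atoms. Chlorine sits on C1 and a propanoyl group on C7, and these two carbons share the ring double bond. Beside them lie the methylene carbons, C3 next to C1 and C5 next to C7. C3 holds N6, C5 holds N4, and the two nitrogens are doubly bonded to each other, which closes a ring of six atoms. All of this stands in the drawing: `CCC(=O)[C:7]1=[C:1](Cl)[CH2:3][N:6]=[N:4][CH2:5]1>>CCC(=O)[C:7]([C:1](Cl)=[CH2:3])=[CH2:5].[N:6]#[N:4]`. Across the arrow, C3-N6 and C5-N4 break. C3-C1 and C7-C5 rise to double bonds, C1-C7 drops to a single bond, and N4-N6 becomes the triple bond of dinitrogen.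

As drawn, from left to right, this step is a retro-Diels-Alder loss of dinitrogen from a 3,6-dihydropyridazine to a diene.

Two questions stay open. How high is the saddle point between these two ends? And what does a height depend on: which kind of energy is meant, and where does the count start?

We need a convention before any number. What follows is electronic energy at ωB97M-V/def2-TZVP on geometries from B3LYP-D3(BJ)/def2-SVP in the gas phase wherever nothing else is named, with each barrier counted from the reactant at its lowest located minimum. In the calculation, the saddle point comes with a barrier of 14.9 kcal/mol in electronic energy above the reactant at its lowest located minimum at ωB97M-V/def2-TZVP//B3LYP-D3(BJ)/def2-SVP in the gas phase.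

Now take one kind of energy at a time. The vibrations enter through their zero-point motion. That step brings a barrier of 13.0 kcal/mol in electronic energy with zero-point energy above the reactant at its lowest located minimum at ωB97M-V/def2-TZVP//B3LYP-D3(BJ)/def2-SVP in the gas phase. Thermal terms come next. The saddle point now carries a barrier of 13.2 kcal/mol in enthalpy above the reactant at its lowest located minimum at ωB97M-V/def2-TZVP//B3LYP-D3(BJ)/def2-SVP in the gas phase. Then the entropy of the harmonic vibrations joins in. Here the calculation arrives at a barrier of 13.2 kcal/mol in free energy (harmonic, 1 atm) above the reactant at its lowest located minimum at ωB97M-V/def2-TZVP//B3LYP-D3(BJ)/def2-SVP in the gas phase.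

The treatment of low modes after Grimme places each vibration's entropy between that of a harmonic oscillator and that of a free rotor, the softer the vibration the closer to the rotor, while zero-point energy and enthalpy stay harmonic. With that treatment the saddle point has a barrier of 13.1 kcal/mol in free energy (low modes after Grimme, 1 atm) above the reactant at its lowest located minimum at ωB97M-V/def2-TZVP//B3LYP-D3(BJ)/def2-SVP in the gas phase.

The last choice is the standard state. For the harmonic treatment the figure becomes a barrier of 13.2 kcal/mol in free energy (harmonic, 1 M) above the reactant at its lowest located minimum at ωB97M-V/def2-TZVP//B3LYP-D3(BJ)/def2-SVP in the gas phase. For the treatment after Grimme it becomes a barrier of 13.1 kcal/mol in free energy (low modes after Grimme, 1 M) above the reactant at its lowest located minimum at ωB97M-V/def2-TZVP//B3LYP-D3(BJ)/def2-SVP in the gas phase.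

There remains the starting point. A single molecule stands on the reactant side. Back with the bare electronic energy, how high is the climb from a second starting point? The same saddle point has a barrier of 13.6 kcal/mol in electronic energy above the minimum at the reactant end of the path at ωB97M-V/def2-TZVP//B3LYP-D3(BJ)/def2-SVP in the gas phase.

Where does the step lead? The calculation joins the two ends of the path by a reaction energy in electronic energy between the minima at the two ends of the path at ωB97M-V/def2-TZVP//B3LYP-D3(BJ)/def2-SVP in the gas phase that comes to -36.0 kcal/mol. Beside it stands a reaction energy in electronic energy between the minima at the two ends of the path at B3LYP-D3(BJ)/def2-SVP in the gas phase that comes to -29.5 kcal/mol.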